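The bonds to be made and broken come straight from `c1cc([C@@H:3]([C:2]#[CH:1])[O:4][CH:6]=[CH2:9])co1>>c1cc([CH:3]=[C:2]=[CH:1][CH2:9][CH:6]=[O:4])co1`: C9-C1 forms and O4-C3 breaks. How many bonds of that kind are there? Two, one new carbon-carbon bond and one lost carbon-oxygen bond, and everything else along the way is a change of order. Now read the reactant, `[CH:1]#[C:2][C@@H:3]([O:4][CH:6]=[CH2:9])c1ccoc1`, atom by atom. C1 is the terminal alkyne carbon with its hydrogen, C2 is the inner alkyne carbon, and C3 is the saturated carbon that holds C2, O4, a hydrogen and the furan ring. O4 is the ether oxygen, and it links C3 to the vinyl group, whose carbons are C6, next to the oxygen, and C9, the methylene end. So you have an unbranched chain running C1, C2, C3, O4, C6, C9, and its two ends are the atoms that meet.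

What happens to the multiple bonds along that chain? C2-C1 is a triple bond in the reactant and drops to a double bond. C3-C2 is a single bond and rises to a double bond, so C3, C2 and C1 make up the allene of `[O:4]=[CH:6][CH2:9][CH:1]=[C:2]=[CH:3]c1ccoc1`. C9-C6 drops to a single bond and C6-O4 rises to a double bond, which gives you the aldehyde at the other end, with C9 as a methylene group between C6 and C1. Do any hydrogens move? None does: C1, C3 and C6 keep one each and C9 keeps two. And the furan? Its five-membered ring comes through unchanged, bonded through one ring carbon to C3. C3 is a drawn stereocentre in the reactant and carries no stereo mark in the product. All of this is one step with one saddle point, and at that saddle point the reacting atoms form a ring of six atoms.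

Each number in a solvent rests on single points at the gas-phase geometries, in electronic energy at B3LYP-D3(BJ)/def2-SVP, and is set against the gas phase; the barrier is counted from the minimum at the reactant end of the path; up to 0.5 kcal/mol counts as about the same. The calculation finds for this step a barrier of 22.7 kcal/mol in the gas phase. In the conductor-like model acetonitrile lowers the barrier by 1.1 kcal/mol and toluene lowers it by 0.6 kcal/mol. In SMD acetonitrile lowers the barrier by 1.2 kcal/mol and toluene lowers it by 0.9 kcal/mol. The conductor-like model and SMD lie within 0.5 kcal/mol of each other in the barrier, for each solvent. The charges are IAO charges. The labelled atoms are the alkyne carbons C1 and C2, the furan-bearing carbon C3, the ether oxygen O4 and the vinyl carbons C6 and C9: at them C9-C1 forms, O4-C3 breaks, C6-O4 and C3-C2 each rise to a double bond, C9-C6 drops to a single bond and C2-C1 drops to a double bond. At the transition state the labelled atoms bear about as much charge, signs aside, as at the reactant end of the path. In every 100 steps computed alike whose labelled atoms bear about as much charge, signs aside, at the transition state, acetonitrile in the conductor-like model lowers the barrier in 51, raises it in 16 and leaves it about the same in 33: this step belongs to the 51 with the lower barrier; in SMD acetonitrile lowers this step's barrier.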